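Student: When `C=[N+]=[N-]` adds to `C#CB(OC)OC`, what happens along the way from the two molecules to the ring, and how high is the hill?

Let us begin with what the drawings tell us. The whole reaction, with labels, is `[CH2:3]=[N+:8]=[N-:7].COB(OC)[C:1]#[CH:2]>>COB(OC)[C:1]1=[CH:2][N:7]=[N:8][CH2:3]1`. In `[CH2:3]=[N+:8]=[N-:7]` the methylene carbon C3 is joined to the middle nitrogen N8, which carries the formal positive charge, and N8 is joined to the end nitrogen N7, which carries the formal negative charge. In `COB(OC)[C:1]#[CH:2]` the triple bond runs between C1 and C2. C1 bears the boron atom, and that boron bears two methoxy groups. C2 bears only a hydrogen. So the two ends of the alkyne are not alike, and the two ends of the three-atom partner are not alike either.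

Now compare with the product `COB(OC)[C:1]1=[CH:2][N:7]=[N:8][CH2:3]1`. Two bonds form: C3-C1 is a new bond, and N7-C2 is a new bond. The carbon end of the three-atom partner goes to the alkyne carbon with the boron, and the nitrogen end goes to the alkyne carbon with the hydrogen. C3-N8 drops to a single bond, and the triple bond C1-C2 is drawn as a double bond in the product. The product ring has five members, and both formal charges are gone. At the transition state the reacting atoms form a ring of five atoms.

That leaves several questions. Where do the atoms stand at the start of the stretch in which the bonds change? Where on that stretch is the top of the hill, and how high is it? How do the two new bonds compare at the top? And where do things stand at the product end?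

Two conventions before any value appears. For the bonding, the bond orders are of Wiberg's kind, in the IAO basis and the charges are IAO charges. For the energetics, energies are given in electronic energy at B3LYP-D3(BJ)/def2-SVP in the gas phase, unless something else is named, and a barrier is counted from the complex of the two partners.

Look at the two gaps that have to close, on the reactant side: at 2% of the stretch of the path in which the bonds change the electronic energy at B3LYP-D3(BJ)/def2-SVP in the gas phase is 8.7 kcal/mol above the complex of the two partners, with C3-C1 at 2.65 Å (bond order 0.06), N7-C2 at 2.57 Å (0.07).

Next, look for the top. In the calculation, the transition state comes at 34% of the stretch of the path in which the bonds change, and judged by how far the bond changes have come, the transition state is early. As for the two new bonds there, C3-C1 and N7-C2 are about equally far along at the transition state. Regarding the shape of the profile, the path has a single stage.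

How high is the top? The optimised saddle point corresponds to a 17.2 kcal/mol barrier in electronic energy above the complex of the two partners at B3LYP-D3(BJ)/def2-SVP in the gas phase. A second treatment of the same geometries yields an 18.7 kcal/mol barrier in electronic energy above the complex of the two partners at ωB97M-V/def2-TZVP//B3LYP-D3(BJ)/def2-SVP in the gas phase.

Finally, turn to the same two contacts on the product side, where the ring is closed as drawn: at 99% of the stretch of the path in which the bonds change the electronic energy at B3LYP-D3(BJ)/def2-SVP in the gas phase is 36.2 kcal/mol below the complex of the two partners, with C3-C1 at 1.52 Å (bond order 0.99), N7-C2 at 1.54 Å (1.02).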